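What can be read off the drawings before any number is asked for? The aldehyde `C[CH:3]=[O:1]` has a methyl group and a hydrogen on C3, which is doubly bonded to O1. The amide `C[CH:6](C)[C:4](=O)[NH2:9]` has two methyl groups on C6. C6 is bonded to the carbonyl carbon C4, and C4 is bonded to N9, which bears H9. The products are the alcohol `C[CH:3]([OH:1])[CH:6](C)C` and `O=[C:4]=[NH:9]`.

Which bonds have to change? C3-C6 forms and O1-H9 forms. C6-C4 breaks and H9-N9 breaks. The six reacting atoms O1, H9, N9, C4, C6 and C3 make up the ring of the transition state.

What would one say without a computer? The forecaster reasoned that a saturated carbon would have to keep partial bonds to two carbon partners at once. It reasoned that such an arrangement should be costly, and it expected the two methyl groups to offer no real stabilisation. The forecaster thought that the energy balance of the two sides would give no help either, so the barrier should be very high. The forecaster judged the hydrogen transfer between the two heteroatoms to be intrinsically easy. It expected H9 to lie largely on O1 at the saddle point, and it expected that bond to be only a little over its finished length. The carbon transfer was thought to be the difficult part, so C3-C6 should still be long there. The forecaster concluded that O1-H9 would be further along than C3-C6.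

The saddle point and the energies are the RGD1 data set's: electronic energies at B3LYP-D3/TZVP in the gas phase, each side as the set optimised it, each molecule on its own. The set assigned the saddle point to this reaction with a trained classifier and reports no path followed from it at a DFT level. Bond orders (Wiberg, IAO basis) and IAO charges are ours, at B3LYP-D3(BJ)/def2-SVP on the set's geometries.

How long are the four bonds at the saddle point? The optimised structure has 2.22 Å for C3-C6 and 1.16 Å for O1-H9 and 2.11 Å for C6-C4 and 1.33 Å for H9-N9 at the transition state. For the new carbon-carbon contact, the forecast of 2.25 Å for C3-C6 is 0.03 Å longer than the calculated value and counts as a hit. The forecast of 1.10 Å for O1-H9 is 0.06 Å shorter than the calculated value and counts as a hit.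

Lengths of unlike bonds are hard to set side by side, and bond orders serve here. How far has each forming bond come? In shares of the change, C3-C6 has made 42% of its change in bond order, and O1-H9 has made 54% of its change in bond order. On these two bonds: the blind forecast that O1-H9 would be further along than C3-C6 at the transition state has the numbers leaning in its favour: they put O1-H9 ahead, though not by enough on every measure for a firm call. What of the two breaking bonds? At the transition state, C6-C4 and H9-N9 are about equally far along. Where does the saddle point stand between the two sides? On average the four forming and breaking bonds stand at 53% of their change in bond order at the transition state, and the saddle point is central.

How high is the climb? The calculation finds a barrier of 73.4 kcal/mol above the separate reactants. As to that height, the blind forecast of 80.0 kcal/mol for the barrier lies 6.6 kcal/mol over the calculated value. How do the two sides compare? They differ by a reaction energy that comes to 5.3 kcal/mol. The way back has a 68.1 kcal/mol reverse barrier above the separate products.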